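I start from the drawing: `C1CC1[C:8]#[N+:5][O-:1].C1CC[C:7](=[S:2])CC1>>C1CC[C:7]2(CC1)[O:1][N:5]=[C:8](C1CC1)[S:2]2`. Two bonds form: C8-S2 and O1-C7. S2-C7 drops to a single bond. C8-N5 is drawn triple on the left and double on the right. The ring in the product holds five atoms: O1, N5, C8, S2 and C7. C7 stays in its six-membered ring, and the cyclopropane ring stays on C8.

As drawn, from left to right, this step is a 1,3-dipolar cycloaddition of a nitrile oxide to a thiocarbonyl group.

Now the question I care about. How high is the barrier of this step? There is one saddle point, and I can quote it in several ways. Which kind of energy do I take? From which zero do I count? I will take these one at a time.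

I fix my frame now. The setting, unless another is named: electronic energy, ωB97M-V/def2-TZVP//B3LYP-D3(BJ)/def2-SVP, the gas phase, with a barrier measured from the separated molecules.

My base value is a 2.1 kcal/mol barrier at ωB97M-V/def2-TZVP//B3LYP-D3(BJ)/def2-SVP in the gas phase, in electronic energy, above the separated molecules. I write that down and move on.

Zero-point energy is the next rung. The saddle point comes out with a 2.8 kcal/mol barrier at ωB97M-V/def2-TZVP//B3LYP-D3(BJ)/def2-SVP in the gas phase, in electronic energy with zero-point energy, above the separated molecules.

On the next rung I have a 2.5 kcal/mol barrier at ωB97M-V/def2-TZVP//B3LYP-D3(BJ)/def2-SVP in the gas phase, in enthalpy, above the separated molecules.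

Then comes free energy. The calculation arrives at a 15.8 kcal/mol barrier at ωB97M-V/def2-TZVP//B3LYP-D3(BJ)/def2-SVP in the gas phase, in free energy (harmonic, 1 atm), above the separated molecules.

Now the low modes. I switch their treatment and read a 16.5 kcal/mol barrier at ωB97M-V/def2-TZVP//B3LYP-D3(BJ)/def2-SVP in the gas phase, in free energy (low modes after Grimme, 1 atm), above the separated molecules.

The last rung is the standard state. The standard state is the reference condition at which a free energy is quoted: a fixed concentration for dissolved species, a fixed pressure for gases. I change that reference now. I land on a 14.6 kcal/mol barrier at ωB97M-V/def2-TZVP//B3LYP-D3(BJ)/def2-SVP in the gas phase, in free energy (low modes after Grimme, 1 M), above the separated molecules. The harmonic route to the same reference ends at a 13.9 kcal/mol barrier at ωB97M-V/def2-TZVP//B3LYP-D3(BJ)/def2-SVP in the gas phase, in free energy (harmonic, 1 M), above the separated molecules.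

That settles the kind of energy. The zero is still open. Two partners can be counted apart, or from the complex they form. Counted from that complex, the saddle point stands at a 9.8 kcal/mol barrier at ωB97M-V/def2-TZVP//B3LYP-D3(BJ)/def2-SVP in the gas phase, in electronic energy, above the complex of the two partners. In free energy, I now have a 10.9 kcal/mol barrier at ωB97M-V/def2-TZVP//B3LYP-D3(BJ)/def2-SVP in the gas phase, in free energy (low modes after Grimme, 1 M), above the complex of the two partners.

How far apart do the two zeros lie? Counted from the complex of the two partners the barrier in electronic energy at B3LYP-D3(BJ)/def2-SVP in the gas phase is 10.9 kcal/mol higher than counted from the separated molecules. Keep basis-set superposition in mind: with a double-zeta basis, partners that sit close use each other's basis functions, so the complex and the saddle point both come out a few kcal/mol too low relative to the separated molecules.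

Where does the step lead? The step has a -42.1 kcal/mol reaction energy at ωB97M-V/def2-TZVP//B3LYP-D3(BJ)/def2-SVP in the gas phase, in electronic energy, between the minima at the two ends of the path. It also has a -32.4 kcal/mol reaction energy at B3LYP-D3(BJ)/def2-SVP in the gas phase, in electronic energy, between the minima at the two ends of the path.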